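`[H]/[N:3]=[C:1](\C)[CH2:5][C:8](N)=O`

One bond has to be made and one broken: C8-N3 forms, C5-C8 breaks. The reaction that asks for them is this one: `[H]/[N:3]=[C:1](\C)[CH2:5][C:8](N)=O>>C[C:1]([NH:3][C:8](N)=O)=[CH2:5]`.

What is called its class here: steps of two public data sets, computed anew, whose bonds form, break and change in order between the same elements and in the same pattern as this one's.

The starting material, `[H]/[N:3]=[C:1](\C)[CH2:5][C:8](N)=O`, is an open chain that holds an imine and a primary amide, with the methylene carbon C5 between the imine carbon C1 and the amide carbon C8. C1 carries a methyl group and is double-bonded to N3. N3 carries one hydrogen. C8 carries the carbonyl oxygen and an amino group, and its remaining bond runs to C5. C5 holds two hydrogens beside its links to C1 and C8. The molecule has no ring, and none of its atoms bears a formal charge.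

The amide carbon C8 has to leave C5 and end up on the imine nitrogen N3, so the carbonyl carbon travels with its oxygen and its amino group as a unit. Both sides of the reaction hold the same atoms, which makes the step an isomerisation of one molecule, and every hydrogen stays on the atom that held it. C5-C8 breaks and C8-N3 forms. C1-N3 drops to a single bond and C5-C1 rises to a double bond. At the saddle point the reacting atoms C1, N3, C8 and C5 form a ring of four atoms.

The product, `[CH2:5]=[C:1](C)[NH:3][C:8](N)=O`, is a urea with an alkenyl group on one nitrogen: C8 now bears two nitrogens, and C5 is a terminal methylene double-bonded to C1.

The geometries come from B3LYP-D3(BJ)/def2-SVP; the barriers, electronic energies in the gas phase, count from the minimum at the reactant end of the path.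

At M06-2X/def2-TZVP this step's barrier is 61.9 kcal/mol, at ωB97M-V/def2-TZVP 61.5 kcal/mol: a move by -0.4 kcal/mol.

Its class, 282 steps computed alike, has a median of -0.1 kcal/mol for that change, with eight of ten from -0.8 kcal/mol to +1.0 kcal/mol: this step lies inside that span.

Between M06-2X/def2-TZVP and ωB97M-V/def2-TZVP the class's median move is small, -0.1 kcal/mol: on a next step of this class computed alike it is the allowance that counts: 1.1 kcal/mol around the barrier at M06-2X/def2-TZVP with the median added, as in eight of ten or more of these steps.

For this step too the sum came within the allowance: 61.8 kcal/mol, 0.3 kcal/mol from its barrier at ωB97M-V/def2-TZVP; with nothing added the two barriers lie 0.4 kcal/mol apart; this step is itself among the 282 steps counted.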